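`N#CC[C:4]#[N+:3][S-:6].C[C:8](C)=[CH:7]C=O>>C[C:8]1(C)[C:4](CC#N)=[N:3][S:6][C@H:7]1C=O`

`N#CC[C:4]#[N+:3][S-:6].CC[CH:7]=[C:8](C)C>>CC[C@H:7]1[S:6][N:3]=[C:4](CC#N)[C:8]1(C)C`

Each of the two reactions drawn here, read from left to right, is a 1,3-dipolar cycloaddition of a nitrile sulfide to an alkene.

The formyl member and the ethyl member start from one and the same nitrile sulfide, a chain of S6, N3 and C4 with a cyanomethyl group on C4. Each alkene partner has a double bond C8-C7, with two methyl groups on C8 and a hydrogen on C7. In both reactions two bonds form, C4-C8 and S6-C7, and no bond breaks as drawn. C4-N3, a triple bond in the nitrile sulfide, is a double bond in the product, and C8-C7 drops to a single bond. The formal charges on N3 and S6 are absent from the product. The cyano group at the end of the side chain takes part in neither new bond. The two reactions differ in one group, the one on C7: a formyl group in the formyl member, an ethyl group in the ethyl member. C7 is a reacting atom that gains the bond to S6, and the changed group is attached directly to it. Each product is a five-membered ring of one sulfur, one nitrogen and three carbons. That ring runs through C4, N3, S6, C7 and C8, with the cyanomethyl group on C4, the two methyl groups on C8 and the changed group on C7, which is drawn as a stereocentre.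

The numbers compared are electronic energies in the gas phase; at 1.0 kcal/mol or less a gap counts as too close to call; one set of geometries, from B3LYP-D3(BJ)/def2-SVP, serves both levels; both members' barriers are counted from the separated molecules.

For the formyl member the barrier at B3LYP-D3(BJ)/def2-SVP is 2.6 kcal/mol, for the ethyl member it is 3.8 kcal/mol; between the two lies a gap of 1.2 kcal/mol, the formyl member being the lower.

At ωB97M-V/def2-TZVP one finds a barrier of 7.7 kcal/mol for the formyl member and of 8.9 kcal/mol for the ethyl member; the gap is 1.2 kcal/mol, and the lower barrier is the formyl member's.

Set against B3LYP-D3(BJ)/def2-SVP, ωB97M-V/def2-TZVP moves the formyl member's barrier by +5.1 kcal/mol and the ethyl member's by +5.1 kcal/mol; the gap, the ethyl member's barrier less the formyl member's, stays at +1.2 kcal/mol: unchanged to the tenth.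

Among 523 counted pairs that 366 reactions of the class form, the median size of a barrier's move is 5.1 kcal/mol, that of a gap's move 0.4 kcal/mol; 0.8 kcal/mol or less is the move of eight gaps in ten; where the gap is called at B3LYP-D3(BJ)/def2-SVP, in 284 pairs, the order holds at ωB97M-V/def2-TZVP in 243, turns in none and is too close to call in 41; this pair is among those counted.

For a further pair of this class, what the gap is at B3LYP-D3(BJ)/def2-SVP serves as the estimate at ωB97M-V/def2-TZVP, and eight of ten stay within 0.8 kcal/mol of that; a barrier by itself moves by 5.1 kcal/mol in the median, at least twice as far as a gap (0.4 kcal/mol); these numbers leave aside how near either level comes to the truth.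

Here the gap moves by 0.0 kcal/mol, which is within the allowance of 0.8 kcal/mol; the order of the two holds, with the formyl member the lower at B3LYP-D3(BJ)/def2-SVP as at ωB97M-V/def2-TZVP.

How often such an estimate holds was counted on some computed cases of the class; for further cases it may hold less often.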